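On the left of `C[N+:1](=[CH2:4])[CH2-:9].C[C:3]#[CH:2]>>C[N:1]1[CH2:4][CH:2]=[C:3](C)[CH2:9]1`, the nitrogen N1 carries a methyl group and a positive charge, and it stands between two methylene carbons: C4, joined to N1 by a double bond, and C9, joined to N1 by a single bond and carrying the negative charge. Each of these two carbons bears two hydrogens. The partner is propyne, a three-carbon molecule with its triple bond between C2 and C3: C2, at the end of the chain, bears one hydrogen, and C3 bears a methyl group. The two molecules join end to end. The methylene carbon C4 bonds to C2 as C4-C2 forms, and C9 bonds to C3 as C9-C3 forms. C4-N1 drops to a single bond and C2-C3 drops to a double bond; no bond breaks. The new ring has five atoms, N1, C4, C2, C3 and C9, and its nitrogen is neutral.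

39 reactions that we have computed ourselves make up a card (the numbers of one class's reactions, counted together) of this reaction's class: each is, as drawn, a 1,3-dipolar cycloaddition of an azomethine ylide to an alkyne; they all pair an azomethine ylide with a terminal alkyne; where a reaction has more than one path, the card counts the one that bonds the substituted carbon of the alkyne to an unsubstituted carbon end of the dipole; their size: 7 to 11 non-hydrogen atoms in all. Measured from the separated molecules, every barrier here is an electronic energy at ωB97M-V/def2-TZVP//B3LYP-D3(BJ)/def2-SVP in the gas phase. -0.1 kcal/mol is the card's median barrier, and -2.4 kcal/mol to 1.9 kcal/mol holds eight of ten of its barriers; a minus sign means a saddle point that lies below the separated molecules. Tried on its own members, each left out in turn, the median of the others misses the calculated barrier by 1.7 kcal/mol on the mean; 69% of these estimates lie within two kcal/mol. Estimated from the other members alone, this reaction's barrier is -0.2 kcal/mol. This reaction's own calculation finds a barrier of 1.6 kcal/mol. Among the card's barriers this one lies inside the span that holds eight of ten. The estimate came out 1.8 kcal/mol too low, a miss about as large as the card's mean error of 1.7 kcal/mol. Of the two forming bonds the card counts, in each reaction, the shorter and the longer; at the saddle point, for the shorter forming bond (C4-C2 here) the card's middle eight tenths run from 2.39 Å to 2.53 Å, the card's estimate is 2.51 Å, the calculated length 2.51 Å; for the longer forming bond (C9-C3 here) the card's middle eight tenths run from 2.51 Å to 2.66 Å, the card's estimate is 2.55 Å, the calculated length 2.52 Å.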